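The ring of atoms in which the bonds change has six members at the saddle point of `C/[CH:2]=[CH:8]/[CH:7]=[CH:6]/C.CC[C:5](C)=[S:9]>>CC[C@:5]1(C)[C@H:2](C)[CH:8]=[CH:7][C@H:6](C)[S:9]1`: C2, C8, C7, C6, S9 and C5. Its shape is endo.

As drawn, from left to right, this step is a hetero-Diels-Alder reaction of a diene with a thiocarbonyl compound.

What changes around that ring? Two bonds form: C2-C5 and C6-S9 are the new bonds. C5-S9 drops to a single bond, C2-C8 and C7-C6 drop to single bonds, and C8-C7 rises to a double bond. The drawn product is a six-membered ring with one sulfur atom, in which C5 carries an ethyl and a methyl group, and C2 and C6 each carry one methyl group.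

At which level was the saddle point found? The saddle point and the minima on both sides were optimised at B3LYP-D3(BJ)/def2-SVP, and every other level here is a single point on those geometries.

What does a change of level do to the barrier of this one saddle point? Unless something else is named, an energy here is an electronic energy at B3LYP-D3(BJ)/def2-SVP in the gas phase and a barrier is counted from the separated molecules.

The first level to take brings another basis set: from B3LYP-D3(BJ)/def2-SVP to B3LYP-D3(BJ)/def2-TZVP//B3LYP-D3(BJ)/def2-SVP the barrier, counted from the separated molecules, rises by 3.6 kcal/mol; both barriers are in electronic energy in the gas phase.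

The next level brings another functional and another basis set: from B3LYP-D3(BJ)/def2-SVP to M06-2X/6-311+G(d,p)//B3LYP-D3(BJ)/def2-SVP the barrier, counted from the separated molecules, rises by 3.6 kcal/mol; both barriers are in electronic energy in the gas phase.

The remaining level brings a third functional: from B3LYP-D3(BJ)/def2-SVP to ωB97X-D/6-311+G(d,p)//B3LYP-D3(BJ)/def2-SVP the barrier, counted from the separated molecules, rises by 7.0 kcal/mol; both barriers are in electronic energy in the gas phase.

How high does the barrier stand at each of these levels? With the saddle point and the minima on both sides kept as optimised at B3LYP-D3(BJ)/def2-SVP, the barrier in electronic energy above the separated molecules in the gas phase comes to 7.5 kcal/mol at B3LYP-D3(BJ)/def2-SVP, 11.1 kcal/mol at B3LYP-D3(BJ)/def2-TZVP, 11.1 kcal/mol at M06-2X/6-311+G(d,p) and 14.5 kcal/mol at ωB97X-D/6-311+G(d,p).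

Now the reaction energies, in the same order of levels. The sequence opens with a reaction energy of -32.4 kcal/mol in electronic energy between the separate, relaxed molecules of the two sides at B3LYP-D3(BJ)/def2-SVP in the gas phase. Next stands a reaction energy of -26.6 kcal/mol in electronic energy between the separate, relaxed molecules of the two sides at B3LYP-D3(BJ)/def2-TZVP//B3LYP-D3(BJ)/def2-SVP in the gas phase. Then comes a reaction energy of -36.2 kcal/mol in electronic energy between the separate, relaxed molecules of the two sides at M06-2X/6-311+G(d,p)//B3LYP-D3(BJ)/def2-SVP in the gas phase. The series closes with a reaction energy of -34.6 kcal/mol in electronic energy between the separate, relaxed molecules of the two sides at ωB97X-D/6-311+G(d,p)//B3LYP-D3(BJ)/def2-SVP in the gas phase.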